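The question: what does the step `COC(=O)O[C:9](/[CH:5]=[N:6]/C)=[N+:2]=[N-:1]>>COC(=O)O[c:9]1[cH:5][n:6](C)[n:1][n:2]1` demand of its atoms, where does its transition state lie, and how high is its barrier?

C9 carries the carbonate oxygen and the diazo group, with N2 as the inner nitrogen, bonded to C9, and N1 as the terminal one. As drawn, N2 bears the positive formal charge and N1 the negative one. C5 carries one hydrogen and links C9 to the imine nitrogen N6, and N6 carries a methyl group. As drawn, from left to right, this step is a ring closure of an alpha-diazoimine to a 1,2,3-triazole. The drawn product has a five-membered ring of three nitrogens and two carbons. The one bond that has to form is N6-N1, and none has to break. In the product, N6 still carries its methyl group and C9 still carries the carbonate oxygen.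

The forecaster reasoned that the lone pair on N6 would already face N1, with rotation about C5-C9 as the only price to pay. It reasoned that the carbonate oxygen on C9 would steady the open form and add to the barrier, though the premise is probably mistaken, as an oxygen on the diazo carbon usually destabilises a diazo compound. In the forecaster's view, the pull toward the triazole should work against that addition. The forecaster expected N6 and N1 to be still apart at the transition state, beyond the distance of a normal single bond.

Now the saddle point itself. The optimised structure has N6-N1 measuring 2.39 Å at the transition state, and the path ends with N6-N1 measuring 1.34 Å at the product end of the path. The blind forecast of 2.02 Å for N6-N1 at the transition state was 0.37 Å too short.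

How far have the bonds changed at that point? Bond orders are Wiberg bond orders in the IAO basis and charges are IAO charges, at B3LYP-D3(BJ)/def2-SVP. The new bond carries a bond order of 0.27 for N6-N1 at the transition state, and N6-N1 has made 17% of its change in bond order. The remaining bonds of the chain show a bond order of 1.15 for C5-C9, a bond order of 1.76 for N6-C5 and a bond order of 2.20 for N2-N1. The transition state is early.

What charge do the two nitrogens carry as they approach? For N6 the calculation has a charge of -0.29 e on N6 at the reactant end of the path, and then a charge of -0.27 e on N6 at the transition state. For N1 the corresponding values are a charge of -0.07 e on N1 at the reactant end of the path, and then a charge of -0.04 e on N1 at the transition state.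

How high is the step, and where does it end? The level is ωB97M-V/def2-TZVP//B3LYP-D3(BJ)/def2-SVP in the gas phase and the energies are given in free energy (harmonic, 1 M), unless something else is named; a barrier is counted from the reactant at its lowest located minimum. Reaching the saddle point takes a barrier of 8.2 kcal/mol in free energy (harmonic, 1 M) above the reactant at its lowest located minimum at ωB97M-V/def2-TZVP//B3LYP-D3(BJ)/def2-SVP in the gas phase. The blind forecast of 16.0 kcal/mol for the barrier in free energy (harmonic, 1 M) above the reactant at its lowest located minimum at ωB97M-V/def2-TZVP//B3LYP-D3(BJ)/def2-SVP in the gas phase was 7.8 kcal/mol too high. The triazole product stands at the end of the step with a reaction energy of -31.1 kcal/mol in free energy (harmonic, 1 M) between the separate, relaxed molecules of the two sides at ωB97M-V/def2-TZVP//B3LYP-D3(BJ)/def2-SVP in the gas phase.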